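In `C[C:5]#[N+:2][O-:6]` a methyl group sits on C5, C5 is triply bonded to N2, and N2 is bonded to O6. The formal positive charge stands on N2 and the formal negative charge on O6. In `CCS(=O)(=O)[C:4]#[N:9]` an ethylsulfonyl group sits on C4, and C4 is triply bonded to N9, which carries no substituent. The reaction as drawn is `C[C:5]#[N+:2][O-:6].CCS(=O)(=O)[C:4]#[N:9]>>CCS(=O)(=O)[c:4]1[o:6][n:2][c:5](C)[n:9]1`. The step drawn here, read from left to right, is a 1,3-dipolar cycloaddition of a nitrile oxide to a nitrile. Two bonds form, C5-N9 and O6-C4, and each joins one molecule to the other. They close a ring of five atoms, running C4, O6, N2, C5, N9 and back to C4. Every atom of both reactants is found again in `CCS(=O)(=O)[c:4]1[n:9][c:5](C)[n:2][o:6]1`: the methyl group stays on C5, and the ethylsulfonyl group, with its two oxygens on sulfur, stays on C4. In that ring, C4 stands between O6 and N9, and C5 stands between N2 and N9.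

How high does the saddle point of this step lie, and how much does the answer depend on the method used for the energy? What follows is electronic energy at ωB97M-V/def2-TZVP on geometries from B3LYP-D3(BJ)/def2-SVP in the gas phase wherever nothing else is named, with each barrier counted from the separated molecules. For this step the calculation finds an 8.2 kcal/mol barrier in electronic energy above the separated molecules at ωB97M-V/def2-TZVP//B3LYP-D3(BJ)/def2-SVP in the gas phase.

What becomes of that number when the structures stay fixed and only the method changes? With the saddle point and the minima on both sides kept as optimised at B3LYP-D3(BJ)/def2-SVP, the barrier in electronic energy above the separated molecules in the gas phase comes to 4.1 kcal/mol at B3LYP-D3(BJ)/def2-SVP, 8.6 kcal/mol at B3LYP/6-31G(d), 8.4 kcal/mol at M06-2X/6-311+G(d,p), 11.1 kcal/mol at M06-2X/def2-TZVP and 8.2 kcal/mol at ωB97M-V/def2-TZVP. How far does each of the other methods stand from the one that produced the structures? Set against B3LYP-D3(BJ)/def2-SVP, B3LYP/6-31G(d)//B3LYP-D3(BJ)/def2-SVP raises the barrier, counted from the separated molecules, by 4.5 kcal/mol, both in electronic energy in the gas phase. Likewise, set against B3LYP-D3(BJ)/def2-SVP, M06-2X/6-311+G(d,p)//B3LYP-D3(BJ)/def2-SVP raises the barrier, counted from the separated molecules, by 4.3 kcal/mol, both in electronic energy in the gas phase. Finally, set against B3LYP-D3(BJ)/def2-SVP, M06-2X/def2-TZVP//B3LYP-D3(BJ)/def2-SVP raises the barrier, counted from the separated molecules, by 7.0 kcal/mol, both in electronic energy in the gas phase.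

Where does the step lead once the ring has closed? The step has a -47.6 kcal/mol reaction energy in electronic energy between the minima at the two ends of the path at B3LYP-D3(BJ)/def2-SVP in the gas phase. It also has a -53.1 kcal/mol reaction energy in electronic energy between the minima at the two ends of the path at ωB97M-V/def2-TZVP//B3LYP-D3(BJ)/def2-SVP in the gas phase.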